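The structures of `C[Si](C)(C)C[C@H:9]1[C:2](C)=[CH:4][S:3]1>>C[Si](C)(C)C/[CH:9]=[C:2](\C)[CH:4]=[S:3]` carry a trimethylsilylmethyl group on C9 and a methyl group on the neighbouring C2. As drawn, from left to right, this step is a four-electron ring opening of a 2H-thiete. The reactant is a four-membered ring of S3, C4, C2 and C9, with a double bond between C2 and C4. C9 is a stereocentre: it bears one hydrogen and the trimethylsilylmethyl group, whose methylene carbon links it to the silicon atom, and its two ring bonds go to S3 and C2. C2 bears no hydrogen, and C4 bears one hydrogen and is bonded to S3. The bond that breaks is S3-C9, which opens the ring. C4-C2 drops to a single bond. S3-C4 rises to a double bond, and C2-C9 rises to a double bond. The product is an open chain with a terminal sulfur atom, doubly bonded to C4. C9 is now an alkene carbon bearing one hydrogen, and as drawn its trimethylsilylmethyl group stands cis to the methyl group on C2. Barriers from the reactant at its lowest located minimum, in electronic energy, in the gas phase, on geometries optimised at B3LYP-D3(BJ)/def2-SVP. This step's barrier reads 21.0 kcal/mol at M06-2X/def2-TZVP and 21.4 kcal/mol at ωB97M-V/def2-TZVP, a move by +0.4 kcal/mol. Among the 106 steps of its class computed alike the median move is 0.0 kcal/mol; between -0.2 kcal/mol and +0.6 kcal/mol lie eight of ten: this step lies inside that span. A small median move, 0.0 kcal/mol: the allowance is what to mind; the barrier at ωB97M-V/def2-TZVP of a next step computed alike is estimated by its barrier at M06-2X/def2-TZVP with the class's median added, give or take 0.6 kcal/mol: in eight of ten cases or more a counted step stayed within the allowance. This step's own barriers, 21.0 kcal/mol at M06-2X/def2-TZVP and 21.4 kcal/mol at ωB97M-V/def2-TZVP, differ by 0.4 kcal/mol; with the median added the sum reads 21.0 kcal/mol and misses by 0.4 kcal/mol: within the allowance. This step belongs to the 106 steps counted.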